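Look at the drawing before anything else, and ask which groups sit on the reacting atoms: `C/[CH:3]=[CH:8]/[CH:6]=[CH2:1].O=C1C=CC(=O)[CH:5]=[C:4]1Cl>>C[C@@H:3]1[CH:8]=[CH:6][CH2:1][C@@H:5]2C(=O)C=CC(=O)[C@:4]12Cl`. You have the diene `C/[CH:3]=[CH:8]/[CH:6]=[CH2:1]`, with a methyl group on its end carbon C3 and a bare methylene at its other end, C1. Its partner is `O=C1C=CC(=O)[CH:5]=[C:4]1Cl`, where C4 carries the chlorine and C5 carries a hydrogen. Which bonds must form? C1-C5 and C3-C4 form, and a six-membered ring closes. As drawn, C6-C8 rises to a double bond, while C1-C6, C8-C3 and C5-C4 each drop to a single bond.

Now swap that methyl group for a methoxy group, keep everything else, and you have the second diene, `CO/[CH:3]=[CH:8]/[CH:6]=[CH2:1]`. The one change sits directly on C3, an atom that receives a new bond, and the oxygen of the methoxy group is attached right there.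

What would you expect from the structures alone? The forecaster reasoned that both groups should raise the filled orbital of the diene and speed the addition. It thought the oxygen lone pair would make the methoxy group the stronger donor. The methyl group was thought to be a weak donor. The forecaster expected the methoxy diene to have the lower barrier, and it guessed a definite size for the gap.

The setting, unless another is named: electronic energy, ωB97M-V/def2-TZVP//B3LYP-D3(BJ)/def2-SVP, the gas phase; a barrier is measured from the separated molecules. The blind forecast that the methoxy member would have the lower barrier holds: the barrier in electronic energy above the separated molecules at ωB97M-V/def2-TZVP//B3LYP-D3(BJ)/def2-SVP in the gas phase for the methyl member, 11.3 kcal/mol, is higher than that for the methoxy member, 8.3 kcal/mol. How wide is the gap? The barrier in electronic energy above the separated molecules at ωB97M-V/def2-TZVP//B3LYP-D3(BJ)/def2-SVP in the gas phase of the methoxy member lies 3.0 kcal/mol below that of the methyl member. The blind forecast of 4.0 kcal/mol for the gap by which the methoxy member would lie below the other, both barriers taken in electronic energy above the separated molecules at ωB97M-V/def2-TZVP//B3LYP-D3(BJ)/def2-SVP in the gas phase, came out 1.0 kcal/mol too large, which counts as a hit.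

Now you turn to the transition states, and one convention comes along: bond orders are Wiberg bond orders in the IAO basis, at B3LYP-D3(BJ)/def2-SVP. Start at the changed carbon and its new bond, C3-C4, and hold it against C1-C5 at the other end of the diene. C1-C5 at the transition state of the methyl member, 1.96 Å, is shorter than C3-C4, 2.73 Å. C1-C5 at the transition state of the methoxy member, 1.99 Å, is shorter than C3-C4, 2.74 Å. Which bond has come further in each member? C1-C5 is further along than C3-C4 at the transition state of the methyl member, and at the transition state of the methoxy member, C3-C4 is less advanced than C1-C5. Now set the two members side by side: the two members are about the same in the C1-C5 distance, the C3-C4 distance and the mean share of their change in bond order that the two forming bonds have made, all at the transition state. Where on the path do these saddle points stand? The transition state is early in both members.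

How evenly do the two new bonds share the work? The synchronicity at the transition state of the methoxy member, 0.41, is smaller than that at the transition state of the methyl member, 0.49. And where does the step end? The reaction energy in electronic energy between the separate, relaxed molecules of the two sides at ωB97M-V/def2-TZVP//B3LYP-D3(BJ)/def2-SVP in the gas phase for the methyl member, -41.9 kcal/mol, is lower than that for the methoxy member, -39.6 kcal/mol. One last pair of barriers remains for you to read: the barrier in electronic energy above the separated molecules at B3LYP-D3(BJ)/def2-SVP in the gas phase for the methyl member, 2.8 kcal/mol, is higher than that for the methoxy member, -0.3 kcal/mol.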